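The forecaster's first thought, looking at the reactant `C/[CH:6]=[N+:9](\[O-:5])C(N)=O` next to the product `C[CH:6]1[O:5][N:9]1C(N)=O`, was that the molecule would have to fold onto itself. Let us put both structures on the board and read them. In the reactant O5 carries the formal negative charge and N9 the formal positive one. C6 bears a methyl group and a hydrogen, and N9 bears the carbamoyl group. In the product the atoms C6, O5 and N9 make a three-membered ring. One new bond is drawn, C6-O5 forms, and C6-N9 drops to a single bond. Nothing is drawn as broken.

Now the forecast, retold briefly. The forecaster reasoned that O5 would have to swing toward C6 out of the arrangement it shares with the carbon-nitrogen double bond. It reasoned that such a closure should be costly, since the delocalised dipole would have to be twisted and pyramidalised at both carbon and nitrogen. The forecaster thought that the small ring of the product would add to the cost. The methyl group on C6 was expected to help only slightly. The forecaster argued that the carbamoyl group on N9 would ease the closure somewhat, but that conjugation of the amide with nitrogen would be lost in the ring. The forecaster concluded that the net effect of this group should be small, and that the barrier should remain that of an intrinsically costly closure. For the geometry, the forecaster pictured the twisting and pyramidalisation as already advanced at the saddle point, with the new bond expected to be still incomplete. The forecaster inferred that the distance between C6 and O5 should lie about midway between its values in reactant and product, and that the transition state would be central.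

We turn to the calculation, geometry before energy. The reacting atoms form a ring of three atoms at the saddle point, and the vibrational analysis there yields a single imaginary frequency of 774i cm-1. As for the course of the path, the path has a single stage. The optimised structures have C6-O5 measuring 1.98 Å at the transition state, against C6-O5 measuring 1.41 Å at the product end of the path. On that distance at the saddle point: the blind forecast of 1.92 Å for C6-O5 at the transition state was 0.06 Å too short, which counts as a hit.

Before we can speak of a height we need a convention, which we write in the corner of the board: energies are given in electronic energy at ωB97M-V/def2-TZVP//B3LYP-D3(BJ)/def2-SVP in the gas phase, unless something else is named, and a barrier is counted from the minimum at the reactant end of the path. With that fixed, the closure of the ring faces a barrier of 47.9 kcal/mol in electronic energy above the minimum at the reactant end of the path at ωB97M-V/def2-TZVP//B3LYP-D3(BJ)/def2-SVP in the gas phase. The blind forecast of 36.0 kcal/mol for the barrier in electronic energy above the minimum at the reactant end of the path at ωB97M-V/def2-TZVP//B3LYP-D3(BJ)/def2-SVP in the gas phase was 11.9 kcal/mol too low. The two ends of the path are separated by a reaction energy in electronic energy between the minima at the two ends of the path at ωB97M-V/def2-TZVP//B3LYP-D3(BJ)/def2-SVP in the gas phase that comes to 8.9 kcal/mol.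

What remains is how far along the bonds are at the top. One more convention for the board: bond orders are Wiberg bond orders in the IAO basis and charges are IAO charges, at B3LYP-D3(BJ)/def2-SVP. The three bonds of the ring show a C6-O5 bond order of 0.46 at the transition state, a C6-N9 bond order of 1.28 and an N9-O5 bond order of 1.00. For the new bond, C6-O5 has made 22% of its change in bond order. As to where the saddle point lies on the path, the blind forecast that the transition state would be central does not hold: the saddle point is early.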